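`O=C1CC[N+:7](=[CH2:5])[N-:9]1.CC(=O)O[CH:1]=[CH2:6]`

An acetoxy group sits on C1 and a carbonyl group sits next to N9 in the step drawn as `O=C1CC[N+:7](=[CH2:5])[N-:9]1.CC(=O)O[CH:1]=[CH2:6]>>CC(=O)O[C@H:1]1[CH2:5][N:7]2CCC(=O)[N:9]2[CH2:6]1`. The step drawn here, read from left to right, is a 1,3-dipolar cycloaddition of an azomethine imine to an alkene.

What is each molecule on the left? One is a five-membered ring of three carbons and two adjacent nitrogens. N7 carries the positive charge and a double bond to C5, a methylene carbon outside the ring; N9 carries the negative charge. The other is vinyl acetate, whose double bond is C1-C6, with C6 as its methylene end and one hydrogen on C1.

Which bonds are new on the right? Two bonds form: C5-C1 joins the methylene carbon of the ring molecule to the acetoxy-bearing carbon, and N9-C6 joins the anionic nitrogen to the methylene end of vinyl acetate.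

Which bonds are gone? No bond breaks as drawn. C5-N7 drops to a single bond, and C1-C6 drops to a single bond. N7 and N9 are drawn without formal charges on the right.

What is the molecule on the right? It is a single bicyclic molecule. Its new five-membered ring runs through C1, C5, N7, N9 and C6, and it shares the nitrogen-nitrogen bond with the ring that was already there. C1 is drawn as a stereocentre.

Geometries, harmonic frequencies and energies are all computed at B3LYP-D3(BJ)/def2-SVP in the gas phase; for both reaction energies the reactant side's energy is taken off the product side's: a difference between the separate, relaxed molecules of the two sides; the class is one in which two molecules become one; each species counts as an ideal gas at 1 atm, 298.15 K. This step has an electronic reaction energy of -42.7 kcal/mol; in free energy it stands at -23.5 kcal/mol: a correction of +19.2 kcal/mol. +15.3 kcal/mol is the entropy term by itself: two freely moving molecules have become one, which trades translation and rotation for vibration; beside the entropy term stands +3.9 kcal/mol of zero-point energy and thermal enthalpy.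

Taking every class together, over 22,021 computed steps in which two molecules become one, none larger than 28 non-hydrogen atoms, the correction has a median of +18.1 kcal/mol, and four in five lie between +16.1 kcal/mol and +19.7 kcal/mol; without a class to go by, the estimate is the electronic reaction energy plus 18.1 kcal/mol, give or take 2.0 kcal/mol. That count is mostly of cycloadditions, though, and a whole class of any kind can lie outside its margin, often at about 15 kcal/mol. +18.7 kcal/mol is the median correction of 238 counted steps of this one class; four in five of them lie from +17.7 kcal/mol to +19.7 kcal/mol; this step lies inside that range. The class's rule gives a further step's reaction energy in free energy as its electronic reaction energy plus 18.7 kcal/mol, give or take 1.0 kcal/mol, as far as that range reaches from the median; the margins told here describe the correction's spread, not the reaction energy's accuracy.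

Worked on this step, the rule by the count of molecules gives -24.6 kcal/mol; computed: -23.5 kcal/mol; 1.1 kcal/mol apart, inside the count's margin of 2.0 kcal/mol. By the class's median, -42.7 kcal/mol plus 18.7 kcal/mol, the estimate for this step is -24.0 kcal/mol: a gap of 0.5 kcal/mol to the computed -23.5 kcal/mol, inside the class's margin of 1.0 kcal/mol; of the two the class's rule lands nearer.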